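In `N#[C:2][CH2:1][NH:9][N:4]=O` a methylene carbon, C1, carries a cyano group through its carbon C2 and is bonded to the amine nitrogen N9. N9 bears one hydrogen and is bonded in turn to N4, the nitrogen of a nitroso group. With labels the reactant is `N#[C:2][CH2:1][NH:9][N:4]=O`. The products are the imine `[CH2:1]=[NH:9]` and `N#[C:2][N:4]=O`, in which the cyano carbon sits on the nitroso nitrogen. To get from one side to the other, N4-C2 forms, C1-C2 breaks and N9-N4 breaks, while C1-N9 rises to a double bond. The reacting atoms C1, C2, N4 and N9 form a ring of four atoms at the transition state.

What would one expect from these structures alone? The forecaster reasoned that the step has to pay for a carbon-carbon bond and a nitrogen-nitrogen bond, and that it gets back a carbon-nitrogen double bond and a new bond from nitrogen to the cyano carbon. It reasoned that the nitrogen-nitrogen bond of the reactant is weak, and that this should help. The forecaster thought that a four-centred shift of a cyano group would still be costly, and the barrier was guessed on that footing. On the sequence, the forecaster argued that outright cleavage of the nitrogen-nitrogen bond would leave a pair of radicals, so the cyano carbon should bridge toward N4 while N9-N4 is still intact. The forecaster pictured N9-N4 cleaving in a second phase, so that the path would run in two stages. With the cyano group expected to sit midway between C1 and N4, the transition state was expected to be central.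

Two conventions are needed for the walk along the path. For the energies, energies are given in electronic energy at B3LYP-D3(BJ)/def2-SVP in the gas phase, unless something else is named, and a barrier is counted from the minimum at the reactant end of the path. For the bonds, the bond orders are of Wiberg's kind, in the IAO basis and the charges are IAO charges.

The place to start is the four-atom ring near the reactant end, with the distance from the cyano carbon to N4 set beside the two bonds that are to break: 26% into the stretch of the path in which the bonds change, the electronic energy at B3LYP-D3(BJ)/def2-SVP in the gas phase stands at 32.4 kcal/mol above the minimum at the reactant end of the path; N4-C2 is 2.37 Å long (bond order 0.05), C1-C2 is 1.49 Å long (1.02), N9-N4 is 1.62 Å long (0.85).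

Where on this stretch does the top of the path lie? In the calculation, the transition state lies at 65% of the stretch of the path in which the bonds change. The same three bonds are the ones to inspect there: 65% into the stretch of the path in which the bonds change, the electronic energy at B3LYP-D3(BJ)/def2-SVP in the gas phase stands at 67.7 kcal/mol above the minimum at the reactant end of the path; N4-C2 is 1.91 Å long (bond order 0.50), C1-C2 is 2.06 Å long (0.36), N9-N4 is 1.99 Å long (0.40). The climb comes out as a barrier of 67.7 kcal/mol in electronic energy above the minimum at the reactant end of the path at B3LYP-D3(BJ)/def2-SVP in the gas phase, and a single-point energy on the same geometry yields a barrier of 69.8 kcal/mol in electronic energy above the minimum at the reactant end of the path at ωB97M-V/def2-TZVP//B3LYP-D3(BJ)/def2-SVP in the gas phase. Regarding the height, the blind forecast of 42.0 kcal/mol for the barrier in electronic energy above the minimum at the reactant end of the path at B3LYP-D3(BJ)/def2-SVP in the gas phase came out 25.7 kcal/mol too low. As to where the saddle point sits between the two ends, the blind forecast that the transition state would be central does not hold: judged by how far the bond changes have come, the transition state is late.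

How do the three bond changes stand relative to one another? The computed bond orders locate each change on the path: N9-N4 is half changed at 46% of the stretch of the path in which the bonds change, C1-C2 is half changed at 59% of that stretch, and N4-C2 is half changed at 68% of that stretch. At the saddle point itself, at the transition state, N9-N4 is further along than N4-C2. The blind forecast that N4-C2 would change before N9-N4 along the path has the numbers leaning against it: they put N9-N4 ahead, though not by enough on every measure for a firm call. On the question of phases, the forecast that the path would run in two stages does not hold: along the path the bonds change in one stage.

What remains is the product end of the stretch, where the thing to check is how the imine and the nitrosyl cyanide fragments stand toward each other: 99% into the stretch of the path in which the bonds change, the electronic energy at B3LYP-D3(BJ)/def2-SVP in the gas phase stands at 54.6 kcal/mol above the minimum at the reactant end of the path; N4-C2 is 1.52 Å long (bond order 0.98), C1-C2 is 2.65 Å long (0.03), N9-N4 is 2.34 Å long (0.09).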